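How high is the barrier when an iron hydride meets a ring ketone? The drawing sets out the case: `CC[C@@H]1C[C:9](=[O:8])c2ccccc2N1.[FeH2:4]<-1<-2(<-[P:5](C(C)C)(C(C)C)CC[NH:1]2CC[P:2]1(C(C)C)C(C)C)<-[C-]#[O+]>>CC[C@@H]1C[C@@H:9]([O-:8])c2ccccc2N1.[FeH+:4]<-1<-2(<-[C-]#[O+])<-[NH:1](CC[P:5]2(C(C)C)C(C)C)CC[P:2]1(C(C)C)C(C)C`. In the ketone, C9 carries O8 and is bonded to a benzene ring, which is fused to the ring that holds the nitrogen, and an ethyl group sits on the ring carbon next to that nitrogen. The energies and geometries were produced by OrbMol v2, which is a neural network potential. The metal partner is the other drawn molecule. In the starting complex Fe4 carries carbon monoxide and an amine pincer with two diisopropylphosphino arms. Carbon chains link P2 and P5 to N1, and each chain closes a chelate ring through Fe4. Fe4 also carries H4a and H4b, and N1 carries H1. As the drawing has it, C9-H4a forms, and Fe4-H4a breaks. In the product form the drawing puts a negative charge on O8 and a positive charge on Fe4, and C9 appears as a stereocentre. The drawing shows a hydride transfer from iron to a carbonyl carbon, which gives an ion pair. The drawing leaves several matters open. Which spin state applies? How do the partners lie before the transfer? What becomes of H1 once O8 carries its charge? Does H4a part from Fe4 entirely? The points answer in turn. All three points were computed with paired spins, as a singlet. At the start the two drawn molecules form one complex. No bond lengths are given for the start and the end, as too few were checked. The transfer itself comes first in the geometry. At the transition state C9-H4a measures 1.58 Å, and at the saddle point Fe4-H4a measures 1.68 Å. O8-C9 comes to 1.26 Å at the saddle point, and at the saddle point O8···H1 stands at 1.79 Å. N1-H1 comes to 1.03 Å at the saddle point. The metal core follows. Fe4-N1 measures 2.07 Å at the transition state, and at the transition state Fe4-P5 measures 2.19 Å. Fe4-P2 measures 2.24 Å in the transition structure, and at the saddle point Fe4-H4b comes to 1.53 Å. H1 stays on N1, and at the end it holds O8 in an ion pair, and its own move was not followed. At the end H4a still bridges to Fe4, though no bond is drawn. The energies remain to be read. OrbMol v2 approximates ωB97M-V/def2-TZVPD; a small network trained at that level on similar steps corrected its electronic energies. Electronic energies contain no zero-point energy, and a hydrogen moves in this step. Barriers count from the starting form, in gas-phase electronic energy. The step passes over a 14.1 kcal/mol barrier. One conformer and arrangement of the partners was followed, and a lower one is not ruled out. The step ends 10.5 kcal/mol above its start, and the profile carries a barrier that comes to 3.6 kcal/mol for the way back. Just this step of the cycle was computed.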